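`[CH2:7]=[N+:3]=[N-:2].CC(C)[C:1](C)=[CH2:6]`

The ring of atoms in which the bonds change takes in five atoms, C1, N2, N3, C7 and C6, from the two molecules on the left of this reaction: `[CH2:7]=[N+:3]=[N-:2].CC(C)[C:1](C)=[CH2:6]>>CC(C)[C@@:1]1(C)[N:2]=[N:3][CH2:7][CH2:6]1`. As drawn, from left to right, this step is a 1,3-dipolar cycloaddition of a diazo compound to an alkene. On the left stands diazomethane: its carbon, C7, carries two hydrogens and is double-bonded to N3, which is drawn with a plus charge, and the end nitrogen, N2, is drawn with a minus charge. Beside it is the alkene, a branched hydrocarbon of six carbons, whose double bond joins the methylene end C6 to C1. C1 carries a methyl group and an isopropyl group. On the right stands one neutral molecule, a five-membered ring with a nitrogen-nitrogen double bond. Two bonds are new: C7-C6 forms between the two carbon ends, and N2-C1 forms between the end nitrogen and the substituted alkene carbon. C7-N3 drops to a single bond, and C6-C1 drops to a single bond. The formal charges on N3 and N2 are gone from the drawing. C1 is now a stereocentre, drawn as one of its two mirror forms. The level is B3LYP-D3(BJ)/def2-SVP in the gas phase, for geometries and harmonic frequencies too; for both reaction energies the reactant side's energy is taken off the product side's: a difference between the separate, relaxed molecules of the two sides; in this class two molecules become one. The electronic reaction energy of this step, -35.0 kcal/mol, becomes -29.3 kcal/mol with zero-point energy: the correction amounts to +5.7 kcal/mol. Every vibration keeps some energy even at absolute zero, its zero-point energy; two molecules end as one, so free motion has turned into further vibrations, and the product side holds more zero-point energy. Leaving the class aside and counting all 22,029 computed steps in which two molecules become one, none larger than 28 non-hydrogen atoms, the corrections have their median at +4.5 kcal/mol; +3.4 kcal/mol to +5.6 kcal/mol holds four in five; for a similar step of a class not counted here: add 4.5 kcal/mol to its electronic reaction energy; margin 1.1 kcal/mol. That count is mostly of cycloadditions, though, and a whole class of any kind can lie outside its margin. Among 719 counted steps of this class the median correction is +4.9 kcal/mol; +4.1 kcal/mol to +5.6 kcal/mol holds four in five; this step lies over that range. The finer rule puts the reaction energy with zero-point energy of a further step of the class at its electronic reaction energy plus 4.9 kcal/mol, margin 0.8 kcal/mol (how far that range reaches from its median); neither margin says how accurate a reaction energy is at this level: each measures the spread of the correction. Here the rule by the count of molecules yields -30.5 kcal/mol and the calculation -29.3 kcal/mol: a gap of 1.2 kcal/mol, outside that rule's margin of 1.1 kcal/mol. With the class known, -35.0 kcal/mol plus 4.9 kcal/mol comes to -30.1 kcal/mol, which leaves 0.8 kcal/mol to the computed -29.3 kcal/mol, inside the class's margin of 0.8 kcal/mol; on this step the class's rule is the closer of the two; a step beyond the end of the class's range that lies nearer the median can still lie inside the class's margin, which is that range's longer side.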